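The step as drawn is `C/[C:8]([CH3:4])=[CH:5]/[CH:1]=[N:3]/c1cccnc1>>C[C:8](=[CH2:4])/[CH:5]=[CH:1]\[NH:3]c1cccnc1`: two methyl groups stand on C8, one of them C4 with its hydrogen H4, and a pyridine ring stands on N3, attached through a ring carbon one atom removed from the ring nitrogen. As drawn, from left to right, this step is a [1,5] sigmatropic shift of hydrogen from a methyl group, cis to the imine carbon and facing the lone pair of nitrogen, to the nitrogen of a 1-azadiene, giving a dienamine. The reactant `CC(C)=C/C=N/c1cccnc1` is an open-chain imine, with C1 as its imine carbon and the alkene carbons C8 and C5 conjugated to it. The product `[CH2:4]=[C:8](C)/[CH:5]=[CH:1]\[NH:3]c1cccnc1` is an isomer of the reactant, a secondary amine whose nitrogen N3 bears the pyridine ring and the former H4. The five atoms C4, C8, C5, C1 and N3 form the chain along which H4 shifts. On the product side H4-N3 is the one new bond, and H4-C4 is the one bond gone. In the product C4 is a methylene end. C4-C8 rises to a double bond and C5-C1 rises to a double bond. C8-C5 drops to a single bond and C1-N3 drops to a single bond. Across C1-N3 the reactant is drawn with C5 and the pyridine ring trans; across C5-C1 the product is drawn with C8 and N3 cis. The two reaction energies told here are taken between the reactant and the product, each at its lowest located minimum, as the product side's energy less the reactant side's; the class is one in which one molecule becomes another; energies, geometries and harmonic frequencies alike come from B3LYP-D3(BJ)/def2-SVP, gas phase. In electronic energy the reaction energy is 1.9 kcal/mol, with zero-point energy 2.7 kcal/mol: this step's correction comes to +0.8 kcal/mol. Every vibration keeps some energy even at absolute zero, its zero-point energy; no molecule is gained or lost here, so the correction reflects stiffer or softer vibrations, not more or fewer of them. Class aside, over 14,077 computed steps in which one molecule becomes another, none larger than 26 non-hydrogen atoms, the middle one of the corrections is 0.0 kcal/mol; four in five stay between -0.9 kcal/mol and +1.8 kcal/mol; without a class to go by, the estimate is the electronic reaction energy itself, give or take 1.8 kcal/mol. +0.9 kcal/mol is the median correction of 71 counted steps of this one class; four in five of them lie from +0.8 kcal/mol to +1.2 kcal/mol; this step's own correction lies at the lower end of that range. The finer rule puts the reaction energy with zero-point energy of a further step of the class at its electronic reaction energy plus 0.9 kcal/mol, margin 0.3 kcal/mol, that range's farthest reach from its median; the two margins come from how far the corrections scatter; the error of the level itself is in neither. On this step the coarser rule adds nothing: 1.9 kcal/mol against 2.7 kcal/mol computed, 0.8 kcal/mol apart, inside the coarser rule's margin of 1.8 kcal/mol. The class's rule on this step: 1.9 kcal/mol plus 0.9 kcal/mol gives 2.8 kcal/mol, 0.1 kcal/mol from the computed 2.7 kcal/mol, inside the class's margin of 0.3 kcal/mol; of the two the class's rule lands nearer.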